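For the step `FC(F)(F)S(=O)(c1[cH:3][cH:2][c:5](c(OC2CCCCC2)c1)NS(c1ccccc1)(=O)=O)=O.F[C:9](F)F>>S(=O)(=O)(C(F)(F)F)C1[CH:3][C@@H:2]([C:5](=C(OC2CCCCC2)C=1)NS(=O)(c1ccccc1)=O)[C:9](F)(F)F`, what are the barrier and the length of the forming C2-C9 bond at the transition state?

The forecaster saw the structures, the bonds that change, the level, the medium and what was asked, and it saw no number of the calculation. The step is an attack of a small carbon radical on a carbon of a six-membered aromatic ring. In the substrate, C5 bears the sulfonamide nitrogen, and C2 and C3 each bear a hydrogen. The ring neighbour of C5 on its other side carries the cyclohexyloxy group, and the triflyl group sits on the ring carbon next to C3. In the product, C2 carries the trifluoromethyl group and its hydrogen. C2-C9 forms, and C2-C3 and C5-C2 each drop to a single bond. No bond breaks as drawn.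

From these structures the forecaster reasoned that the trifluoromethyl radical was reactive and strongly electrophilic. It expected a clearly exothermic addition with an early transition state. The forecaster thought that the sulfonamide nitrogen would help stabilize the forming radical, though its sulfonyl group should weaken it as a donor. The cyclohexyloxy group was expected to contribute little direct stabilization at C2. The forecaster judged that the triflyl group would make the ring poorer in electrons and should raise the barrier slightly for an electrophilic radical. The forecaster reasoned that bringing two separated species together would cost free energy on top of the electronic barrier, since translational and rotational entropy would be lost. The forecaster expected the forming C2-C9 bond to remain long at the transition state because that transition state should be early.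

For the energies, gas-phase free energy (298 K, 1 atm, low modes after Grimme) is meant, counted from the isolated molecules. OrbMol v2 (a neural network potential) supplied coordinates and energies. The addition has a barrier of 14.3 kcal/mol. The blind guess of 13.0 kcal/mol for the barrier came out 1.3 kcal/mol too low. The step as a whole carries a reaction energy of -9.4 kcal/mol between the separate, relaxed molecules of the two sides. A single initial conformer stands behind the barrier.

Now the geometry. For the ring around C2, the calculation returns C2-C3 measuring 1.39 Å in the path's first minimum beside a C5-C2 distance of 1.38 Å at the reactant end of the path. Next come C2-C3 measuring 1.41 Å in the transition state and C5-C2 measuring 1.42 Å at the transition state. Then come C2-C3 measuring 1.50 Å at the end of the path and C5-C2 measuring 1.50 Å in the path's last minimum. Outside the ring, the computed structure shows C2-C9 of length 1.54 Å at the end of the path. The second half of the question has its answer in C2-C9 measuring 2.17 Å in the transition state. The guess of 2.32 Å for C2-C9 proved 0.15 Å too long. The potential stands in for ωB97M-V/def2-TZVPD. One shift fitted to DFT on steps of this kind raised the energy of the separated reactants by four tenths of a kcal/mol.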